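In the open-chain reactant `N[C:4](=[O:8])[CH:6]=[C:7](O)O` an amino group sits on C4, the carbon that also carries the carbonyl oxygen O8. C6 bears a single hydrogen and links C4 to C7, and C7 carries two hydroxyl groups. The product `N[C:4]1=[CH:6][C:7](O)(O)[O:8]1` is a ring of four atoms in which O8 is joined to both C4 and C7, so that C7 now holds three oxygen atoms. As drawn, the change is compact. C7-O8 forms. C7-C6 drops to a single bond. C4-C6 rises to a double bond. C4-O8 drops to a single bond.

From the structures alone, the forecaster reasoned that closing an open conjugated chain to a small unsaturated oxygen ring is the costly direction of a ring opening, and it reasoned that the barrier should therefore be high. The forecaster argued that the amino group stabilises the open form through donation into the carbonyl group, and that this stabilisation would be weakened in the ring. It thought the two hydroxyl groups would also stabilise the open chain. The forecaster judged that three oxygens on C7 should give some compensation in the product and should make C7 more receptive to O8, so the barrier was expected to lie somewhat under that of an unsubstituted case. An energetically costly closure should, the forecaster inferred, place the transition state late. The twist of the chain and the making of the new bond were expected to proceed through one saddle point, in one stage.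

Two conventions are needed before the path is followed: what follows is electronic energy at B3LYP-D3(BJ)/def2-SVP in the gas phase wherever nothing else is named, with each barrier counted from the minimum at the reactant end of the path, and by bond order is meant the Wiberg bond order in the IAO basis, by charge the IAO charge.

The quantity to watch along the path is the distance between O8 and C7, the only pair of atoms that is unconnected in the reactant and connected in the product. Near the middle of the bond-changing stretch, 49% into the stretch of the path in which the bonds change, the electronic energy at B3LYP-D3(BJ)/def2-SVP in the gas phase stands at 57.6 kcal/mol above the minimum at the reactant end of the path; C7-O8 is 1.99 Å long (bond order 0.36). This point coincides with the saddle point, where the reacting atoms form a ring of four atoms: the transition state comes at 49% of the stretch of the path in which the bonds change. On the placement of that saddle point, the blind forecast that the transition state would be late does not hold: judged by how far the bond changes have come, the transition state is central.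

What remains to be looked at is the same contact at the end of the stretch. There, 100% into the stretch of the path in which the bonds change, the electronic energy at B3LYP-D3(BJ)/def2-SVP in the gas phase stands at 54.4 kcal/mol above the minimum at the reactant end of the path; C7-O8 is 1.61 Å long (bond order 0.68). As regards the course of the bond changes, the blind forecast that the path would run in one stage holds: along the path the bonds change in one stage.

The height of the climb comes next. The path's own level yields a 57.6 kcal/mol barrier in electronic energy above the minimum at the reactant end of the path at B3LYP-D3(BJ)/def2-SVP in the gas phase. A single-point evaluation on the same geometries returns a 52.4 kcal/mol barrier in electronic energy above the minimum at the reactant end of the path at ωB97M-V/def2-TZVP//B3LYP-D3(BJ)/def2-SVP in the gas phase. The blind forecast of 39.0 kcal/mol for the barrier in electronic energy above the minimum at the reactant end of the path at B3LYP-D3(BJ)/def2-SVP in the gas phase was 18.6 kcal/mol too low.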